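Exam question: in the step `C/[N+:9]([O-:5])=[CH:4]/C#N.CC[C:3](C)=[S:8]>>CC[C@@:3]1(C)[O:5][N:9](C)[C@@H:4](C#N)[S:8]1`, which bonds change, where on the path does the transition state lie, and how high is the barrier?

Answer: the bonds change in a ring of five atoms, C3, O5, N9, C4 and S8. Three of these atoms come from the nitrone `C/[N+:9]([O-:5])=[CH:4]/C#N`. There N9 carries the methyl group and a formal positive charge, O5 is bonded to N9 and carries a formal negative charge, and C4 is joined to N9 by a double bond and carries the cyano group and one hydrogen. The other two atoms come from `CC[C:3](C)=[S:8]`, where C3 carries a methyl group and an ethyl group and is joined to S8 by a double bond.

As drawn, from left to right, this step is a 1,3-dipolar cycloaddition of a nitrone to a thiocarbonyl group.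

The drawn product is `CC[C@@:3]1(C)[O:5][N:9](C)[C@@H:4](C#N)[S:8]1`. In its ring C3 is bonded to both O5 and S8, and C4 is bonded to both N9 and S8. N9 keeps its methyl group and C4 its cyano group. Two bonds form, C4-S8 and O5-C3. C4-N9 drops to a single bond, and S8-C3 drops to a single bond. The transition state has the exo shape. Three things are open: where the transition state lies, how high it stands, and how far the forming bonds have come there.

From here on the answer needs energies and bond orders. Unless something else is named, an energy here is an electronic energy at B3LYP-D3(BJ)/def2-SVP in the gas phase and a barrier is counted from the complex of the two partners. By bond order is meant the Wiberg bond order in the IAO basis, by charge the IAO charge.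

The bonds to look at on the way are C4-S8 and O5-C3. Once 3% of the stretch of the path in which the bonds change lies behind, the electronic energy at B3LYP-D3(BJ)/def2-SVP in the gas phase has come to 1.9 kcal/mol above the complex of the two partners; C4-S8 measures 2.98 Å (bond order 0.05), O5-C3 measures 2.54 Å (0.07).

Where does the transition state lie? The transition state comes at 50% of the stretch of the path in which the bonds change.

How high does it stand? The calculation finds a barrier that comes to 6.8 kcal/mol in electronic energy above the complex of the two partners at B3LYP-D3(BJ)/def2-SVP in the gas phase. Beside it stands a barrier that comes to 8.9 kcal/mol in electronic energy above the complex of the two partners at ωB97M-V/def2-TZVP//B3LYP-D3(BJ)/def2-SVP in the gas phase.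

How far have the two forming bonds come at that point? At the transition state the two forming bonds stand, on average, at 37% of their change in bond order; under 40% counts as early and over 60% as late, so it is early; the per cent of the stretch measures something else, the place on the way. Along the path the bonds change in one stage.

Now look again at C4-S8 and O5-C3. Once 97% of the stretch of the path in which the bonds change lies behind, the electronic energy at B3LYP-D3(BJ)/def2-SVP in the gas phase has come to 9.8 kcal/mol below the complex of the two partners; C4-S8 measures 2.00 Å (bond order 0.83), O5-C3 measures 1.50 Å (0.87).

At 97% of that stretch the path is not yet at its end: the energy there lies 3.0 kcal/mol above the minimum at the product end of the path. For the whole step the calculation gives a reaction energy that comes to -12.8 kcal/mol in electronic energy between the minima at the two ends of the path at B3LYP-D3(BJ)/def2-SVP in the gas phase.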